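How do I think through this step, `c1(C)ccc(Cc2c3n(cn2)c(nc[n:6]3)SC)cc1.CNC(=O)[CH2:5][Cl:1]>>c1nc(n2c([n+:6]1[CH2:5]C(=O)NC)c(Cc1ccc(cc1)C)nc2)SC.[Cl-:1]`, and how high is its barrier?

Begin with the bonds: N6-C5 forms and C5-Cl1 breaks. The step is a substitution of halide by the ring nitrogen of a pyridine-type ring.

Now look at the atoms involved. C5 is a methylene carbon that carries Cl1 and two hydrogens, and its remaining neighbour is the carbonyl carbon of the methylamide group. N6 sits in the six-membered ring of the fused bicycle, and in the substrate it bears neither hydrogen nor substituent. Its two neighbours are a ring carbon with one hydrogen and a fusion carbon shared with the five-membered ring. Next to that fusion carbon, in the five-membered ring, stands the carbon with the methylbenzyl group. The methylthio group stands on the ring carbon opposite N6. In the product, N6 bears C5 and a positive formal charge, and Cl1 is a chloride anion.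

How long are the two bonds in the picture between these structures? The saddle point shows 1.93 Å for N6-C5 and 2.37 Å for C5-Cl1 in the transition structure. The reference lengths are C5-Cl1 at 1.79 Å in the path's first minimum and N6-C5 at 1.46 Å at the product end.

How far has each bond changed there? For this question and the next, GFN2-xTB yielded charges and Wiberg bond orders. The computation returns an N6-C5 bond order of 0.40 at the saddle point, beside a C5-Cl1 bond order of 0.46.

Which partner gives electrons? The substrate has given up charge at the transition state, and the chloroacetamide has taken up charge at the transition state.

That leaves your question about the height. Coordinates and energies are those of OrbMol v2, which is a neural network potential. Gas-phase electronic energy is meant, counted from the complex of the two partners, save where noted. For this step the calculation arrives at a barrier of 35.8 kcal/mol. The path was followed from a single initial conformer. The potential was trained to match ωB97M-V in def2-TZVPD.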